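Let us put the step on the board: `C[CH2:7][OH:1].C[C@@H](c1ccc(F)cc1)[CH:9]=[O:8]>>C[CH:7]=[O:1].C[C@@H](c1ccc(F)cc1)[CH2:9][OH:8]`.

Two bonds form, H7-C9 and H1-O8, and two bonds break, H7-C7 and O1-H1. C7-O1 rises to a double bond, and C9-O8 drops to a single bond. So H7 passes from C7 to C9, and H1 passes from O1 to O8. The step drawn here, read from left to right, is an uncatalysed transfer of two hydrogens from an alcohol to a carbonyl group.

Look at what stands around the reacting atoms. C7 carries a methyl group. C9 is joined to a carbon that bears a methyl group and a fluorinated benzene ring, and that carbon keeps all of its substituents from left to right.

The saddle point and the minima on both sides are optimised at B3LYP-D3(BJ)/def2-SVP. The other two levels on our board, M06-2X/def2-TZVP and ωB97X-D/def2-TZVP, are single points on those geometries. How high is the barrier at the level that gave us the structures? What does each single point give for this same saddle point? And what do we write for the energy between the two sides of the step?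

We need a convention for the board: unless something else is named, barriers are counted from the separated molecules and given in electronic energy, in the gas phase, at B3LYP-D3(BJ)/def2-SVP. For the level of the geometries, the calculation gives an 18.2 kcal/mol barrier at B3LYP-D3(BJ)/def2-SVP in the gas phase, in electronic energy, above the separated molecules. The first single point yields a 26.2 kcal/mol barrier at M06-2X/def2-TZVP//B3LYP-D3(BJ)/def2-SVP in the gas phase, in electronic energy, above the separated molecules. From the second single point we obtain a 26.3 kcal/mol barrier at ωB97X-D/def2-TZVP//B3LYP-D3(BJ)/def2-SVP in the gas phase, in electronic energy, above the separated molecules.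

Now we leave the saddle point and take the two ends of the step. The computed value on the geometries' own level is a -1.4 kcal/mol reaction energy at B3LYP-D3(BJ)/def2-SVP in the gas phase, in electronic energy, between the separate, relaxed molecules of the two sides. Beside it we write a -1.4 kcal/mol reaction energy at M06-2X/def2-TZVP//B3LYP-D3(BJ)/def2-SVP in the gas phase, in electronic energy, between the separate, relaxed molecules of the two sides. The third entry in this row is a -1.3 kcal/mol reaction energy at ωB97X-D/def2-TZVP//B3LYP-D3(BJ)/def2-SVP in the gas phase, in electronic energy, between the separate, relaxed molecules of the two sides.

Back to the barrier, and we set each single point against the level of the geometries, in the same order as before. From B3LYP-D3(BJ)/def2-SVP to M06-2X/def2-TZVP//B3LYP-D3(BJ)/def2-SVP the barrier, counted from the separated molecules, rises by 8.0 kcal/mol; both barriers are in electronic energy in the gas phase. For the remaining level on the board, from B3LYP-D3(BJ)/def2-SVP to ωB97X-D/def2-TZVP//B3LYP-D3(BJ)/def2-SVP the barrier, counted from the separated molecules, rises by 8.1 kcal/mol; both barriers are in electronic energy in the gas phase.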